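`C/[N+:7]([CH2-:6])=[CH:9]\C#N.CC(=O)O[CH:8]=[CH2:3]`

Two new carbon-carbon bonds have to be made, C9-C8 and C6-C3. Both link the two molecules `C/[N+:7]([CH2-:6])=[CH:9]\C#N` and `CC(=O)O[CH:8]=[CH2:3]`. C9 carries the cyano group and C6 is the methylene end at the same nitrogen, N7. C8 carries the acetoxy group and C3 is the terminal methylene carbon beside it.

What becomes of the atoms between the new bonds? C8-C3 drops to a single bond, and so does N7-C9. N7 stands between C6 and C9, so a five-membered ring closes, and the product is `CC(=O)O[C@H]1CCN(C)[C@@H]1C#N`. The calculation locates one saddle point for this, of exo shape.

How high is that saddle point? The question needs a convention, and it is this: barriers are counted from the separated molecules; unless something else is named they are given in electronic energy, in the gas phase, at ωB97M-V/def2-TZVP//B3LYP-D3(BJ)/def2-SVP. On these terms the approach of the two molecules meets a 2.7 kcal/mol barrier in electronic energy above the separated molecules at ωB97M-V/def2-TZVP//B3LYP-D3(BJ)/def2-SVP in the gas phase.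

From where else can the count begin? The two molecules meet and stay side by side for a while, and that is a second place to begin from. Seen from there, the same saddle point stands as a 6.1 kcal/mol barrier in electronic energy above the complex of the two partners at ωB97M-V/def2-TZVP//B3LYP-D3(BJ)/def2-SVP in the gas phase.

How far apart do the two zeros lie at the level of the geometries? There, counted from the complex of the two partners the barrier in electronic energy at B3LYP-D3(BJ)/def2-SVP in the gas phase is 5.4 kcal/mol higher than counted from the separated molecules. The depth of the complex is no sharp number here: in a double-zeta basis close partners borrow each other's basis functions, and that lowers both the complex and the transition state by a few kcal/mol against the separated molecules.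

What do other levels make of the same geometries? Side by side, with the saddle point and the minima on both sides kept as optimised at B3LYP-D3(BJ)/def2-SVP, the barrier in electronic energy above the separated molecules in the gas phase comes to -1.3 kcal/mol at B3LYP-D3(BJ)/def2-SVP, 2.7 kcal/mol at B3LYP-D3(BJ)/def2-TZVP, 4.2 kcal/mol at ωB97X-D/def2-TZVP and 2.7 kcal/mol at ωB97M-V/def2-TZVP.

What does the step to the other basis set amount to while the functional stays? In the calculation, going from B3LYP-D3(BJ)/def2-SVP to B3LYP-D3(BJ)/def2-TZVP//B3LYP-D3(BJ)/def2-SVP, in electronic energy in the gas phase, raises the barrier, counted from the separated molecules, by 3.9 kcal/mol.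

And with another functional as well? Here going from B3LYP-D3(BJ)/def2-SVP to ωB97X-D/def2-TZVP//B3LYP-D3(BJ)/def2-SVP, in electronic energy in the gas phase, raises the barrier, counted from the separated molecules, by 5.4 kcal/mol.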